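Given the step `N#CC[C@@H:7]1[CH:5]=[CH:2][CH2:6][S@:9](=O)[O:1]1>>N#CC/[CH:7]=[CH:5]/[CH:2]=[CH2:6].O=[S:9]=[O:1]`, how high is its barrier, how long are the two breaking bonds at the transition state, and where on the path does that transition state lie?

The forecaster could see the structures, the bonds that change, the level, the medium and what was asked; it could see no number of the calculation. The drawing gives the following. The reactant `N#CC[C@@H:7]1[CH:5]=[CH:2][CH2:6][S@:9](=O)[O:1]1` is a ring of six atoms, running O1, C7, C5, C2, C6, S9 and back to O1. S9 carries a second oxygen outside the ring, C7 carries the cyanomethyl group, and C2-C5 is the double bond of the ring. C6-S9 and C7-O1 break. The products are the diene `[CH2:6]=[CH:2]/[CH:5]=[CH:7]/CC#N` and sulfur dioxide `O=S=O`. In the same step C2-C5 drops to a single bond, and C5-C7, C6-C2 and O1-S9 each rise to a double bond. As drawn, from left to right, this step is a retro-hetero-Diels-Alder loss of sulfur dioxide from a sultine to a diene.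

The forecaster reasoned that the carbon-sulfur bond was long and weak to begin with. It expected sulfur to let go of carbon readily as sulfur took on double-bond character to the oxygens it keeps. That should leave C6-S9 stretched a long way at the transition state. The forecaster judged the carbon-oxygen bond at C7 to be shorter and stronger. It thought that the cyano group stood one carbon away from C7 and would do little there. It reasoned that C7-O1 would therefore stretch less than C6-S9.

The forecaster pictured the reactant as a relatively weak ring. It expected the products to gain the full conjugation of a diene and strong sulfur-oxygen double bonds. It inferred the height of the barrier from that gain. The forecaster pictured both bonds partly broken and the diene only partly conjugated at the transition state. It concluded that this point should lie in the middle of the path.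

The calculation comes next, beginning with the energies. Barriers are counted from the minimum at the reactant end of the path; unless something else is named they are given in electronic energy with zero-point energy, in the gas phase, at ωB97M-V/def2-TZVP//B3LYP-D3(BJ)/def2-SVP. The step as a whole comes to a 5.2 kcal/mol reaction energy in electronic energy with zero-point energy between the minima at the two ends of the path at ωB97M-V/def2-TZVP//B3LYP-D3(BJ)/def2-SVP in the gas phase. The climb to the transition state comes out as a barrier of 24.1 kcal/mol in electronic energy with zero-point energy above the minimum at the reactant end of the path at ωB97M-V/def2-TZVP//B3LYP-D3(BJ)/def2-SVP in the gas phase. The blind forecast of 23.0 kcal/mol for the barrier in electronic energy with zero-point energy above the minimum at the reactant end of the path at ωB97M-V/def2-TZVP//B3LYP-D3(BJ)/def2-SVP in the gas phase lies 1.1 kcal/mol under the calculated value and counts as a hit.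

The transition state belongs to an endo path, and its reacting atoms form a ring of six atoms. For the carbon-sulfur bond the optimised structures have C6-S9 at 1.85 Å at the reactant end of the path and C6-S9 at 2.27 Å at the transition state. The forecast of 2.42 Å for C6-S9 is 0.15 Å longer than the calculated value and counts as a hit. The carbon-oxygen bond runs from C7-O1 at 1.43 Å at the reactant end of the path to C7-O1 at 1.95 Å at the transition state. The forecast of 2.05 Å for C7-O1 is 0.10 Å longer than the calculated value and counts as a hit. The guess that C7-O1 would stretch less than C6-S9 does not hold: C7-O1 lengthens more on the way to the transition state.

The motion of these two bonds is the next matter. The path has a single stage, and along the path C7-O1 and C6-S9 change together. The transition state has a single imaginary frequency of 366i cm-1, and of the stretching of the two breaking bonds in the imaginary mode, C7-O1 makes up 68%.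

Its place on the path is read from the bonds and atoms of the ring. By bond order is meant the Wiberg bond order in the IAO basis, by charge the IAO charge, at B3LYP-D3(BJ)/def2-SVP. The ring oxygen carries a charge of -0.57 e on O1 at the reactant end of the path, and then a charge of -0.70 e on O1 at the transition state. Sulfur comes with a charge of 1.25 e on S9 at the reactant end of the path and a charge of 1.27 e on S9 at the transition state. Within the carbon chain the calculation has a C6-C2 bond order of 1.37, a C5-C7 bond order of 1.38 and a C2-C5 bond order of 1.47. Between the two atoms that leave in sulfur dioxide stands an O1-S9 bond order of 1.08. The bond order of C6-S9 at the transition state, 0.41, and that of C7-O1, 0.41, are about the same. C6-S9 has covered 54% of the way to its product bond order at the transition state, and C7-O1 has covered 58% of the way to its product bond order. The two breaking bonds have made 56% of their change in bond order on average. The blind forecast that the transition state would be central holds: the transition state is central.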